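Notes to self, nitrile oxide plus cyclopropene. Start at the reactant end, where the two molecules are still just themselves. One partner is `C[Si](C)(C)[C:9]#[N+:3][O-:7]`: a trimethylsilyl group on C9, then the chain C9, N3, O7, drawn with a triple bond between C9 and N3, a positive formal charge on N3 and a negative one on O7. The other partner is `C1[CH:2]=[CH:8]1`, a three-membered carbon ring whose double bond sits between C2 and C8; the third ring atom is a methylene group that takes no part in the bond changes.

The product is `C[Si](C)(C)[C:9]1=[N:3][O:7][C@@H:8]2C[C@H:2]12`. Reading it against the reactants: C9-C2 forms and O7-C8 forms, so a new ring closes across the old double bond of the small ring. As drawn, C9-N3 drops to a double bond and C2-C8 drops to a single bond. The three-membered ring stays intact and ends up sharing the C2-C8 edge with the new heterocycle. The silyl group stays on C9 throughout. At the transition state the reacting atoms C9, N3, O7, C8 and C2 form a ring of five atoms.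

Questions to carry along the path. Where does the transition state lie between the two ends? How high is the climb? How long are the two new bonds near the top, and what do they look like near the product end? Does the path have one stage or several?

Conventions, so that I do not mix things up later: barriers are counted from the complex of the two partners; unless something else is named they are given in electronic energy, in the gas phase, at B3LYP-D3(BJ)/def2-SVP. Also, by bond order is meant the Wiberg bond order in the IAO basis.

On the overall form of the path, the path runs in one stage.

Now walk it. The thing to look at on the way up is the pair of gaps that have to close, carbon to carbon on one side and oxygen to carbon on the other. In the computed path, 25% into the stretch of the path in which the bonds change, the electronic energy at B3LYP-D3(BJ)/def2-SVP in the gas phase stands at 14.6 kcal/mol above the complex of the two partners; C9-C2 is 2.26 Å long (bond order 0.24), O7-C8 is 2.36 Å long (0.18).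

Where is the top from here? According to the calculation, the transition state comes at 29% of the stretch of the path in which the bonds change. In terms of bond changes, judged by how far the bond changes have come, the transition state is early.

The height of that top comes out as a barrier of 14.8 kcal/mol in electronic energy above the complex of the two partners at B3LYP-D3(BJ)/def2-SVP in the gas phase. A single-point check on the same geometries yields a barrier of 17.6 kcal/mol in electronic energy above the complex of the two partners at ωB97M-V/def2-TZVP//B3LYP-D3(BJ)/def2-SVP in the gas phase.

How do the two new bonds progress past the top? For the carbon-carbon contact, C9-C2 is half changed at 43% of the stretch of the path in which the bonds change. For the oxygen-carbon contact, O7-C8 is half changed at 53% of that stretch.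

Last stop is close to the product end. What to look at there is again the two new bonds of the heterocycle, and where the energy stands relative to the starting complex. Here 96% into the stretch of the path in which the bonds change, the electronic energy at B3LYP-D3(BJ)/def2-SVP in the gas phase stands at 40.4 kcal/mol below the complex of the two partners; C9-C2 is 1.54 Å long (bond order 0.99), O7-C8 is 1.58 Å long (0.88).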